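What does "the barrier" of this step actually mean, and which number should I quote?

Begin with the bonds in `CC(=O)O/[CH:6]=[CH:4]/[CH:2]=[CH2:3].C[C:5](c1ccccc1)=[S:7]>>CC(=O)O[C@@H:6]1[CH:4]=[CH:2][CH2:3][C@:5](C)(c2ccccc2)[S:7]1`. C3-C5 and C6-S7 form, and a new ring closes through them. C5-S7 drops to a single bond, C4-C6 and C3-C2 each drop to a single bond, and C2-C4 rises to a double bond. The four-carbon chain runs C3, C2, C4, C6 and carries the acetoxy group on C6, while C5 bears a methyl and a phenyl group. The ring in the product holds six atoms: S7, C6, C4, C2, C3 and C5. At the saddle point the reacting atoms form a ring of six atoms, and the arrangement is endo, with phenyl as the reference group.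

The step drawn here, read from left to right, is a hetero-Diels-Alder reaction of a diene with a thiocarbonyl compound.

This one saddle point can carry several numbers, all of them correct. How high is it in bare electronic energy? Where does it stand when other kinds of energy take the place of that one? And what becomes of it on the same geometries at other levels of theory?

Take the convention for what follows: unless the sentence names something else, read every energy as electronic energy at ωB97M-V/def2-TZVP on geometries from B3LYP-D3(BJ)/def2-SVP in the gas phase and every barrier as measured from the separated molecules. The calculation gives this saddle point a barrier of 12.3 kcal/mol above the separated molecules, in electronic energy at ωB97M-V/def2-TZVP//B3LYP-D3(BJ)/def2-SVP in the gas phase.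

Now go through the kinds of energy, one at a time. With zero-point energy included, the step has a barrier of 13.7 kcal/mol above the separated molecules, in electronic energy with zero-point energy at ωB97M-V/def2-TZVP//B3LYP-D3(BJ)/def2-SVP in the gas phase. Enthalpy is next, and the step has a barrier of 13.1 kcal/mol above the separated molecules, in enthalpy at ωB97M-V/def2-TZVP//B3LYP-D3(BJ)/def2-SVP in the gas phase. Turning to free energy, the step has a barrier of 27.4 kcal/mol above the separated molecules, in free energy (harmonic, 1 atm) at ωB97M-V/def2-TZVP//B3LYP-D3(BJ)/def2-SVP in the gas phase. Treating the low modes differently, the step has a barrier of 28.5 kcal/mol above the separated molecules, in free energy (low modes after Grimme, 1 atm) at ωB97M-V/def2-TZVP//B3LYP-D3(BJ)/def2-SVP in the gas phase.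

One choice remains. A standard state for dissolved molecules is the agreed concentration to which the free energy of every species is referred. With that change of standard state, the saddle point comes out at a barrier of 25.5 kcal/mol above the separated molecules, in free energy (harmonic, 1 M) at ωB97M-V/def2-TZVP//B3LYP-D3(BJ)/def2-SVP in the gas phase. The low-mode treatment on the same standard state gives a barrier of 26.6 kcal/mol above the separated molecules, in free energy (low modes after Grimme, 1 M) at ωB97M-V/def2-TZVP//B3LYP-D3(BJ)/def2-SVP in the gas phase.

Next, hold the structures still and change the level of theory. Level after level on the same structures (the saddle point and the minima on both sides, from B3LYP-D3(BJ)/def2-SVP), the barrier in electronic energy above the separated molecules in the gas phase reads 6.6 kcal/mol at B3LYP-D3(BJ)/def2-SVP, 10.0 kcal/mol at B3LYP-D3(BJ)/def2-TZVP, 13.1 kcal/mol at ωB97X-D/6-311+G(d,p), 11.4 kcal/mol at ωB97X-D/def2-SVP and 12.3 kcal/mol at ωB97M-V/def2-TZVP. Each of these can also be set against the level that produced the geometry. Taken that way, from B3LYP-D3(BJ)/def2-SVP to B3LYP-D3(BJ)/def2-TZVP//B3LYP-D3(BJ)/def2-SVP the barrier, counted from the separated molecules, rises by 3.4 kcal/mol; both barriers are in electronic energy in the gas phase. From B3LYP-D3(BJ)/def2-SVP to ωB97X-D/def2-SVP//B3LYP-D3(BJ)/def2-SVP the barrier, counted from the separated molecules, rises by 4.8 kcal/mol; both barriers are in electronic energy in the gas phase. From B3LYP-D3(BJ)/def2-SVP to ωB97X-D/6-311+G(d,p)//B3LYP-D3(BJ)/def2-SVP the barrier, counted from the separated molecules, rises by 6.5 kcal/mol; both barriers are in electronic energy in the gas phase.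

Where does the step lead once the saddle point is passed? The step has a reaction energy that comes to -26.7 kcal/mol between the minima at the two ends of the path, in electronic energy at B3LYP-D3(BJ)/def2-SVP in the gas phase. The path ends with a reaction energy that comes to -33.4 kcal/mol between the minima at the two ends of the path, in electronic energy at ωB97M-V/def2-TZVP//B3LYP-D3(BJ)/def2-SVP in the gas phase.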